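`Cc1cccc([C:2](C)=[O+:3][BH-:7](C)C)c1`

How far along its path does the saddle point lie when H7 moves from boron to carbon in this adduct, and where does that stand among steps of its kind?

Let us begin with the groups, reading them straight off the drawing: `Cc1cccc([C:2](C)=[O+:3][BH-:7](C)C)c1>>Cc1cccc([C@@H:2](C)[O:3][B:7](C)C)c1`. On the left, C2 carries a methyl group and a benzene ring, and that ring bears a methyl group of its own in the meta position relative to C2. The other ring positions carry hydrogen. C2 is also doubly bonded to O3, which carries a formal positive charge. O3 is bonded to B7, and B7 has a formal negative charge. B7 carries two methyl groups and H7, which gives it four bonds: to O3, to H7 and to the two methyl carbons. As drawn, from left to right, this step is a hydride shift from boron to carbon in the Lewis adduct of a borane and a carbonyl compound.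

Now follow the atoms from left to right. H7 starts on B7 and ends on C2, and these two atoms are joined through O3. The new bond H7-C2 forms, and B7-H7 breaks. Both of these bonds belong to the same hydrogen, and H7 is the one atom that changes partners. C2-O3 drops to a single bond, and the right-hand structure shows formal charges on neither O3 nor B7.

Seen from C2, the neighbours on the left are three: O3, the methyl carbon and the ring carbon. On the right, H7 makes four, and the drawing gives C2 a defined configuration. Seen from B7, the count runs the other way: four neighbours on the left, three on the right, namely O3 and the two methyl carbons. The two methyl groups stay on B7 from end to end, the methyl group and the benzene ring stay on C2, and O3 stays bonded to both C2 and B7.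

The question for the path is how far H7-C2 and B7-H7 have come at the saddle point.

A bond's progress is the share made of its change in Wiberg bond order from end to end of the path; the energies, electronic, in the gas phase, at B3LYP-D3(BJ)/def2-SVP, count from the minimum at the reactant end of the path. 13.2 kcal/mol is the barrier, -36.2 kcal/mol the reaction energy. At the saddle point H7-C2 measures 1.92 Å (bond order 0.11) and B7-H7 measures 1.27 Å (bond order 0.77). There the two forming and breaking bonds have come 14% of their way on the mean; in its class, 85 steps computed alike, the median is 10% and eight of ten lie between 4% and 14%: this step lies at the upper edge of that span, within a point of its end. Of these steps the half with a reaction energy of -37.5 kcal/mol or under has its saddle points at a median of 12%, the other half at 10%: 2 points apart, the more downhill half the further along, but step by step the tie is weak (a correlation of -0.16 between reaction energy and progress; short of -0.50): in this class the two halves do not part clearly; this step is of the less downhill half. Beside two other classes computed alike, from the most downhill on, each with its median reaction energy and the median of how far the bonds have come at its saddle points: this step's class, 85 steps: -37.5 kcal/mol, 10%; a ring closure of an alpha-diazoimine to a 1,2,3-triazole, 69 steps: -21.5 kcal/mol, 20%; a loss of carbon monoxide from a pyrrole-2,3-dione to an imidoylketene, 128 steps: +37.8 kcal/mol, 74%. On a next step of this step's class allow for 6 points to either side of the class's median: eight of ten or more of its steps lie within that. At the more reliable ωB97M-V/def2-TZVP the median reaction energy for the loss of carbon monoxide from a pyrrole-2,3-dione to an imidoylketene would be about +29 kcal/mol in place of +37.8 kcal/mol.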